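Which bonds have to be made and broken here, and between which atoms? You can read them off the labels in this reaction: `C[Si:1](C)(C)[CH2:6][C:3](c1ccccc1Cl)=[O:5]>>C[Si:1](C)(C)[O:5][C:3](c1ccccc1Cl)=[CH2:6]`. The step drawn here, read from left to right, is a 1,3-shift of a silyl group from carbon to oxygen. What do you have on the left? It is a ketone. Its carbonyl carbon C3 holds O5 by a double bond, carries a benzene ring with a chlorine ortho to C3, and is joined to the methylene carbon C6. C6 in turn bears the silicon atom Si1, and Si1 carries three methyl groups. And what do you have on the right? It is a silyl enol ether, with the trimethylsilyl group on O5 and a terminal methylene at C6. What does O5 hold on that side? It holds C3 and Si1, each by a single bond, and the molecule has no carbonyl group left. Which bond is new? Si1-O5 forms. Which bond is gone? Si1-C6 breaks. And what becomes of the three atoms between them? C6-C3 rises to a double bond, and C3-O5 drops to a single bond. Electronic energies in the gas phase are used throughout; reaction energies are differences between the reactant and the product, each at its lowest located minimum; the geometries come from B3LYP-D3(BJ)/def2-SVP and stay the same at both levels. At B3LYP-D3(BJ)/def2-SVP this step's reaction energy is -8.0 kcal/mol; at B3LYP-D3(BJ)/def2-TZVP it is -10.5 kcal/mol; that is a shift of -2.5 kcal/mol. Among the 203 steps counted for this class, shifts run from -3.3 kcal/mol to -1.8 kcal/mol in eight cases of ten, with a median of -2.5 kcal/mol; this step is among those counted and lies inside that span. Given a further step of the class, the reaction energy at B3LYP-D3(BJ)/def2-TZVP is estimated as the one at B3LYP-D3(BJ)/def2-SVP less 2.5 kcal/mol, usually to within 0.8 kcal/mol, as far as that span reaches from the median; the margin tells how well the one level can stand in for the other in this class, not how accurate either is. On this step -8.0 kcal/mol less 2.5 kcal/mol gives -10.5 kcal/mol, which is the value computed at B3LYP-D3(BJ)/def2-TZVP to the tenth.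

How often such an estimate holds was counted on some computed cases of the class; for further cases it may hold less often.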